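Bonds to make and bonds to unmake, all on the labelled atoms of `CC(=O)[N-:7][N+:9](C)=[CH2:1].FC(F)(F)[C:8]#[CH:3]>>CC(=O)[N:7]1[N:9](C)[CH2:1][CH:3]=[C:8]1C(F)(F)F`. The step drawn here, read from left to right, is a 1,3-dipolar cycloaddition of an azomethine imine to an alkyne.

C1-C3 and N7-C8 are the two bonds that form. C1-N9 and C3-C8 are the two that lose order, and nothing breaks outright: C1-N9 drops to a single bond, C3-C8 drops to a double bond.

Take the azomethine imine, `[CH2:1]=[N+:9](C)[N-:7]C(C)=O`, as a chain of three labelled atoms: C1, N9, N7. C1 is a methylene end with two hydrogens and a double bond to N9. N9 is the middle atom; it carries the formal plus charge and a methyl group, and a single bond joins it to N7. N7 is the other end; it carries the formal minus charge and an acetyl group. The carbonyl carbon and oxygen of that acetyl group have no labels, and no bond of theirs stands among the changes. The two ends of the chain, C1 and N7, are the atoms that take the new bonds.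

The alkyne, `[CH:3]#[C:8]C(F)(F)F`, has two labelled atoms joined by a triple bond. C3 is the terminal carbon and bears one hydrogen. C8 bears the trifluoromethyl group. The two ends of the chain can pair with the alkyne carbons in two ways, and the drawing shows one of them: the methylene end C1 meets the hydrogen-bearing C3, and N7 meets C8.

The product, `CC(=O)[N:7]1[C:8](C(F)(F)F)=[CH:3][CH2:1][N:9]1C`, carries no formal charges. What is new in it is a five-membered ring of N7, N9, C1, C3 and C8, with its one ring double bond between C3 and C8. N7 now bears the acetyl group and C8 within the ring, and C8 bears the trifluoromethyl group.

B3LYP-D3(BJ)/def2-SVP, gas phase, for energies, geometries and harmonic frequencies alike; in this class two molecules meet at the saddle point, and both barriers count from the separated molecules. Vibrations keep half a quantum each even at absolute zero: the zero-point energy; its change on the way to the saddle point goes into the barrier. This reaction's barrier: 4.0 kcal/mol in electronic energy, 5.0 kcal/mol with zero-point energy; the correction is +1.0 kcal/mol. Four in five of 54 counted reactions of the class show a correction from +0.7 kcal/mol to +1.2 kcal/mol, median +1.0 kcal/mol. A margin of 0.3 kcal/mol around the electronic barrier plus 1.0 kcal/mol took in at least four in five of these reactions: keep it for a further reaction. For this reaction the sum is 5.0 kcal/mol, the computed barrier 5.0 kcal/mol: a gap of 0.0 kcal/mol, inside the margin.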